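Bonds to make and break in `C[C@:7]1(c2ccc(C(F)(F)F)cc2)[CH2:2][CH:6]=[N:4]1>>C/[C:7](c1ccc(C(F)(F)F)cc1)=[N:4]/[CH:6]=[CH2:2]`: C2-C7 breaks, N4-C7 rises to a double bond, C6-N4 drops to a single bond, C2-C6 rises to a double bond, and no bond forms between atoms that started apart.

Note to self on the reactant: it is a four-membered ring of three carbons and one nitrogen, with one carbon-nitrogen double bond inside the ring. Going round it, N4 is double-bonded to C6, C6 is joined to the methylene carbon C2, C2 is joined to C7, and C7 is singly bonded to N4. C7 is the ring's fully substituted carbon and a stereocentre as drawn: it bears a methyl group and a phenyl ring, and that phenyl ring has a trifluoromethyl group para to C7. C6 carries one hydrogen, C2 carries two, and N4 has no substituent beyond its ring neighbours.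

The product has no four-membered ring left. C2 and C7, neighbours in the reactant, now sit at opposite ends of the open chain C7, N4, C6, C2: C7 is an imine carbon, N4 bears a vinyl group made of C6 and C2, and C2 is its methylene end.

46 reactions that we have computed ourselves make up a card (the numbers of one class's reactions, counted together) of this reaction's class: each is, as drawn, a four-electron ring opening of a 1-azetine; without exception they start from a 1-azetine with a methoxy or phenyl group at position 2 and a group at position 4, or a 4-methyl-1-azetine with a second group at position 4; of each the card counts the path that forms the new carbon-nitrogen double bond in the (Z) form. The setting: electronic energy, ωB97M-V/def2-TZVP//B3LYP-D3(BJ)/def2-SVP, the gas phase; a barrier is measured from the minimum at the reactant end of the path. Eight of ten barriers of the card lie between 35.7 kcal/mol and 41.6 kcal/mol; the median is 37.6 kcal/mol. For a member left out, the estimate by the others' median lies 1.8 kcal/mol from its calculated barrier on the mean; it comes within two kcal/mol for 65% of the members. The estimate for this reaction is 37.7 kcal/mol: the median of the members beside it. For this reaction the calculation gives a barrier of 37.6 kcal/mol. Of the card's barriers eight in ten fill a range, and this one lies inside it. The estimate came out 0.1 kcal/mol too high, a miss smaller than the card's mean error of 1.8 kcal/mol. At the saddle point, eight of ten of the card's reactions show C2-C7 at 2.15 Å to 2.19 Å; estimate 2.17 Å, calculation 2.17 Å.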